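In `COc1cccc[n:2]1` the ring nitrogen N2 carries no substituent, and one of the two ring carbons next to it bears a methoxy group. In `[CH2:4]1[O:9][O:3]1` the methylene carbon C4 and the two oxygens O3 and O9 close a three-membered ring, and C4 carries two hydrogens. The reaction as drawn is `COc1cccc[n:2]1.[CH2:4]1[O:9][O:3]1>>COc1cccc[n+:2]1[O-:9].[CH2:4]=[O:3]`. The step drawn here, read from left to right, is an oxidation of a pyridine at nitrogen to its N-oxide by a dioxirane. Read from the drawing, N2-O9 forms, while O9-O3 and O9-C4 break. O3-C4 rises to a double bond, and the methylene carbon leaves as `C=O`. The saddle point and the minima on both sides were optimised at B3LYP-D3(BJ)/def2-SVP, and every further level here is a single point on those geometries. How high is the barrier for this step, and what reaction energy belongs to it? What number does each further level give for this one saddle point?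

The level is B3LYP-D3(BJ)/def2-SVP in the gas phase, the energies are given in electronic energy and a barrier is counted from the separated molecules, unless something else is named. For the step, the calculation yields an 11.7 kcal/mol barrier above the separated molecules, in electronic energy at B3LYP-D3(BJ)/def2-SVP in the gas phase. The two sides of the reaction stand apart by a reaction energy of -24.9 kcal/mol between the separate, relaxed molecules of the two sides, in electronic energy at B3LYP-D3(BJ)/def2-SVP in the gas phase.

What remains of these numbers when the dispersion term is removed and the basis set stays? The computed step now has a 16.3 kcal/mol barrier above the separated molecules, in electronic energy at B3LYP/def2-SVP//B3LYP-D3(BJ)/def2-SVP in the gas phase. Its two sides are separated by a reaction energy of -23.8 kcal/mol between the separate, relaxed molecules of the two sides, in electronic energy at B3LYP/def2-SVP//B3LYP-D3(BJ)/def2-SVP in the gas phase. At B3LYP-D3(BJ)/def2-SVP, in electronic energy, the D3(BJ) dispersion term lowers the barrier, counted from the separated molecules, by 4.6 kcal/mol.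

The next question concerns the basis set, with the dispersion term restored. The saddle point now carries an 11.8 kcal/mol barrier above the separated molecules, in electronic energy at B3LYP-D3(BJ)/6-31G(d)//B3LYP-D3(BJ)/def2-SVP in the gas phase. For the two sides, the result is a reaction energy of -21.0 kcal/mol between the separate, relaxed molecules of the two sides, in electronic energy at B3LYP-D3(BJ)/6-31G(d)//B3LYP-D3(BJ)/def2-SVP in the gas phase. With B3LYP-D3(BJ)/def2-SVP as the reference, B3LYP-D3(BJ)/6-31G(d)//B3LYP-D3(BJ)/def2-SVP moves the barrier, counted from the separated molecules, by no more than 0.1 kcal/mol, in electronic energy in the gas phase: the two values count as about the same.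

The same basis set can also be taken with the dispersion term removed. That combination assigns the step a 16.4 kcal/mol barrier above the separated molecules, in electronic energy at B3LYP/6-31G(d)//B3LYP-D3(BJ)/def2-SVP in the gas phase. The two sides then stand at a reaction energy of -19.9 kcal/mol between the separate, relaxed molecules of the two sides, in electronic energy at B3LYP/6-31G(d)//B3LYP-D3(BJ)/def2-SVP in the gas phase. With B3LYP-D3(BJ)/def2-SVP as the reference, B3LYP/6-31G(d)//B3LYP-D3(BJ)/def2-SVP gives a barrier, counted from the separated molecules, that is 4.7 kcal/mol higher, in electronic energy in the gas phase.

Two levels of another name remain, M06-2X/6-311+G(d,p) and ωB97M-V/def2-TZVP. What do they give on the same geometries? The former assigns a 23.9 kcal/mol barrier above the separated molecules, in electronic energy at M06-2X/6-311+G(d,p)//B3LYP-D3(BJ)/def2-SVP in the gas phase. Its value for the two sides is a reaction energy of -19.4 kcal/mol between the separate, relaxed molecules of the two sides, in electronic energy at M06-2X/6-311+G(d,p)//B3LYP-D3(BJ)/def2-SVP in the gas phase. With B3LYP-D3(BJ)/def2-SVP as the reference, M06-2X/6-311+G(d,p)//B3LYP-D3(BJ)/def2-SVP gives a barrier, counted from the separated molecules, that is 12.2 kcal/mol higher, in electronic energy in the gas phase. The latter assigns a 23.9 kcal/mol barrier above the separated molecules, in electronic energy at ωB97M-V/def2-TZVP//B3LYP-D3(BJ)/def2-SVP in the gas phase. For the two sides it gives a reaction energy of -17.9 kcal/mol between the separate, relaxed molecules of the two sides, in electronic energy at ωB97M-V/def2-TZVP//B3LYP-D3(BJ)/def2-SVP in the gas phase. With B3LYP-D3(BJ)/def2-SVP as the reference, ωB97M-V/def2-TZVP//B3LYP-D3(BJ)/def2-SVP gives a barrier, counted from the separated molecules, that is 12.2 kcal/mol higher, in electronic energy in the gas phase.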